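Here is the step on the board: `FC(F)(F)CO[C@@]([O-:1])(C1CNCC=1c1ccccc1)[NH+:4]1CCCC1.c1[nH:6][c:2](ccc1)=[O:8]>>C1[N:4]([C@@](C2CNCC=2c2ccccc2)([OH:1])OCC(F)(F)F)CCC1.c1cc[c:2]([OH:8])[n:6]c1`.

The forecaster thought first of the pyridone as a bridge between O1 and N4. In the gas phase, it reasoned, the separated charges would be poorly supported. Neutralising them should release a lot of energy. The forecaster judged O1 to be by far the strongest base present. It also argued that the ammonium proton would be quite acidic. The forecaster assumed that both protons would lie pre-organised between their partners. Little heavy-atom motion should be needed, so it expected only a low barrier. For the two protons it pictured an uneven transfer. The forecaster reasoned that O1 would pull H6 off N6 first. That pull should make O8 more basic, and O8 should then draw H4 across. The forecaster concluded that H4 would have moved only modestly at the saddle point. N4-H4 should be stretched slightly beyond a normal ammonium length. The contact from H4 to O8 should be short but clearly non-covalent.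

Now let us read the drawing for ourselves. On the left, one carbon of the substrate carries O1 with a formal negative charge and N4 with a formal positive charge. That same carbon also bears the trifluoroethoxy oxygen and the ring with the phenyl group. In the pyridone, H6 sits on N6 and O8 sits on C2. On the right, the former H6 sits on O1 and the former H4 sits on O8. So O1-H6 forms and H4-O8 forms, while N4-H4 breaks and N6-H6 breaks. As drawn, O8-C2 drops to a single bond.

The change drawn is a proton relay through 2-pyridone which converts a zwitterionic tetrahedral adduct into the neutral one.

The origin of both geometries and energies is OrbMol v2 (a neural network potential).

Gas-phase electronic energy is meant, measured from the starting minimum; in that minimum the molecules form one complex.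

What does the whole step come to in energy? The calculation finds a -1.3 kcal/mol reaction energy between the two end minima, with the products together as one complex. At this level, and between these minima, the step releases less energy than the forecaster expected. And how high is the climb? For that we have a barrier that comes to 5.1 kcal/mol. The blind guess of 2.5 kcal/mol for the barrier lay 2.6 kcal/mol too low. The start is one located arrangement of the partners, in one conformer, which need not be the lowest.

Now the bonds, one proton at a time. For the two bonds that break, the computation yields N4-H4 of length 1.05 Å at the reactant end and N6-H6 at 1.05 Å at the path's start. The two bonds that form appear as O1-H6 at 0.99 Å at the path's product end and H4-O8 at 1.00 Å at the path's end.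

What lies between these two pictures? For H6 we find N6-H6 of length 1.35 Å at the saddle and O1-H6 at 1.15 Å at the saddle point.

Bond orders are Wiberg values, from GFN2-xTB.

The same two bonds carry a bond order of 0.36 for N6-H6 at the transition state and a bond order of 0.50 for O1-H6. On the pyridone, the carbon-oxygen link shows a bond order of 1.37 for O8-C2. Around H4 the computed structure has a bond order of 0.66 for N4-H4 and a bond order of 0.23 for H4-O8.

Now the lengths around H4. For its bond to the ammonium nitrogen we find N4-H4 of length 1.12 Å at the saddle point. The guess of 1.12 Å for N4-H4 turned out right to the printed digit. On the pyridone side of that proton, the calculation returns an H4-O8 separation of 1.43 Å at the saddle. The forecast of 1.48 Å for H4-O8 proved 0.05 Å too long. The potential imitates ωB97M-V in def2-TZVPD. A correction fitted to DFT on similar steps lowered the energy of the saddle point by three tenths of a kcal/mol. Zero-point energy is missing from the electronic energies, while a hydrogen moves in this step.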